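The reactant `N[C:1]([NH2:9])=[N:7][C:4](=[O:6])[C:5](=O)O` carries two amino groups on C1, one of them through N9. C1 is drawn with a double bond to N7, N7 is joined to the carbonyl carbon C4 with its oxygen O6, and C4 bears the carboxylic acid carbon C5. In the product `N[C:1]([NH2:9])([N:7]=[C:4]=[O:6])[C:5](=O)O` the acid group sits on C1, and N7, C4 and O6 make up an isocyanate group.

Which bonds must change? C5-C4 breaks and C5-C1 forms. C1-N7 drops to a single bond and C4-N7 rises to a double bond. At the transition state C1, N7, C4 and C5 form a ring of four atoms.

What would one expect from the structures alone? The forecaster pictured the acid group sliding from one carbon to the other through a bridged arrangement. It reasoned that both changes would happen in the same motion, so that neither bond would run in front of the other. The forecaster saw no cheaper route through a proton relay and expected a single stage through one transition state. The forecaster judged the delocalised reactant to be the more comfortable species, and it expected the transition state to be shifted toward the product side. The tight arrangement, the loss of conjugation and the poor readiness of an acid carbon to migrate should, in the forecaster's view, make the barrier high.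

Two conventions come next. For the energies, what follows is electronic energy at B3LYP-D3(BJ)/def2-SVP in the gas phase wherever nothing else is named, with each barrier counted from the minimum at the reactant end of the path. For the bonds, by bond order is meant the Wiberg bond order in the IAO basis.

Where do the two bonds of C5 stand in the middle of the path? The thing to look at is the distance from C5 to each of its two carbon partners: 51% into the stretch of the path in which the bonds change, the electronic energy at B3LYP-D3(BJ)/def2-SVP in the gas phase stands at 60.0 kcal/mol above the minimum at the reactant end of the path; C5-C1 is 2.45 Å long (bond order 0.09), C5-C4 is 2.44 Å long (0.29).

Where does the saddle point lie? The calculation answers that the transition state lies at 60% of the stretch of the path in which the bonds change. On its position, the blind forecast that the transition state would be late does not hold: judged by how far the bond changes have come, the transition state is central.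

How high is the top? The path passes over a 62.9 kcal/mol barrier in electronic energy above the minimum at the reactant end of the path at B3LYP-D3(BJ)/def2-SVP in the gas phase. On the same geometries the second method yields a 60.9 kcal/mol barrier in electronic energy above the minimum at the reactant end of the path at ωB97M-V/def2-TZVP//B3LYP-D3(BJ)/def2-SVP in the gas phase. As for the height, the blind forecast of 45.0 kcal/mol for the barrier in electronic energy above the minimum at the reactant end of the path at B3LYP-D3(BJ)/def2-SVP in the gas phase lies 17.9 kcal/mol under the calculated value.

What is left to do near the product end? The distance to watch there is the one from C5 to C1, beside the energy that remains: 97% into the stretch of the path in which the bonds change, the electronic energy at B3LYP-D3(BJ)/def2-SVP in the gas phase stands at 43.7 kcal/mol above the minimum at the reactant end of the path; C5-C1 is 1.80 Å long (bond order 0.75), C5-C4 is 2.82 Å long (0.00).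

Does the path pause anywhere between these points? The blind forecast that the path would run in one stage holds: along the path the bonds change in one stage.

And the sequence of the two bonds at C5? The forecast that the two bonds would change together along the path has the numbers leaning against it: they put the breaking of C5-C4 ahead of the forming of C5-C1, though not by enough on every measure for a firm call.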